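Question: given only the drawn structures of `N[C:2](=O)[CH2:9][CH2:6][CH2:5][OH:3]` and its three fragments `C=C`, `C=O` and `NC=O`, how high is the barrier of the fragmentation, how stretched are the two carbon-carbon bonds at the saddle point, and where on the path does that saddle point lie?

On seeing the structures, the forecaster thought of a fragmentation of the retro-ene type, in which the hydroxyl hydrogen H3 would pass around a cyclic array to the amide carbon C2. The forecaster reasoned that strong single bonds are given up for weaker gains, so the reaction should cost energy overall. From that cost it inferred that the transition state should be late. The forecaster mistook the hydroxyl hydrogen, which is protic, for a hydride-like one, and argued that the amino group pushes electron density into the carbonyl group, so C2 should be a poor place for a hydride-like hydrogen to land. It reasoned that neither small fragment carries a substituent that could help. The barrier was therefore expected to stand above that of ordinary retro-ene reactions of allylic systems. For the geometry, both carbon-carbon bonds were expected to be stretched. The forecaster thought that the electron flow toward C2 would pull the bond next to it further open than the other.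

Now the structures as drawn. C2-H3 forms. O3-H3, C6-C5 and C2-C9 break. C5-O3 rises to a double bond in the formaldehyde fragment, and C9-C6 rises to a double bond in the ethene fragment. At the transition state the reacting atoms form a ring of six atoms, and the path runs in one stage.

The carbon-carbon bonds come next. The optimised chain starts with C6-C5 at 1.54 Å at the reactant end of the path and C2-C9 at 1.52 Å. At the saddle point the calculation finds C6-C5 at 1.90 Å at the transition state. For this bond, the forecast of 2.05 Å for C6-C5 came out 0.15 Å too long, which counts as a hit. The bond next to the amide carbon appears as C2-C9 at 2.27 Å. The forecast of 2.15 Å for C2-C9 came out 0.12 Å too short, which counts as a hit. The travelling hydrogen is found with C2-H3 at 1.26 Å and O3-H3 at 1.35 Å.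

How far have the bonds come? A word on definitions: charges are IAO charges and bond orders are Wiberg bond orders in the IAO basis, at B3LYP-D3(BJ)/def2-SVP. In the computed saddle point C2-C9 has made 75% of its change in bond order at the transition state, while C6-C5 has made 43% of its change in bond order. For the hydrogen, C2-H3 has made 60% of its change in bond order and O3-H3 has made 61% of its change in bond order. Over the whole set, on average the four forming and breaking bonds stand at 60% of their change in bond order. On the place of the saddle point along the path, the blind forecast that the transition state would be late does not hold: the transition state is central.

The energies remain, and their convention is this: what follows is electronic energy at ωB97M-V/def2-TZVP on geometries from B3LYP-D3(BJ)/def2-SVP in the gas phase wherever nothing else is named, with each barrier counted from the minimum at the reactant end of the path. The three fragments are reached with a reaction energy in electronic energy between the minima at the two ends of the path at ωB97M-V/def2-TZVP//B3LYP-D3(BJ)/def2-SVP in the gas phase that comes to 45.1 kcal/mol. Two other functionals were applied to the same geometries, and they yield a 90.9 kcal/mol barrier in electronic energy above the minimum at the reactant end of the path at B3LYP-D3(BJ)/def2-SVP in the gas phase and a 97.8 kcal/mol barrier in electronic energy above the minimum at the reactant end of the path at M06-2X/def2-TZVP//B3LYP-D3(BJ)/def2-SVP in the gas phase. The climb to the six-membered saddle point comes out as a 98.4 kcal/mol barrier in electronic energy above the minimum at the reactant end of the path at ωB97M-V/def2-TZVP//B3LYP-D3(BJ)/def2-SVP in the gas phase. As to its height, the blind forecast of 68.0 kcal/mol for the barrier in electronic energy above the minimum at the reactant end of the path at ωB97M-V/def2-TZVP//B3LYP-D3(BJ)/def2-SVP in the gas phase came out 30.4 kcal/mol too low.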